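A methyl group, a trimethylsilyl group and a formyl group all sit on one nitrogen in the reaction as drawn: `C[N:4]([CH:3]=[O:5])[Si:2](C)(C)C>>C/[N:4]=[CH:3]/[O:5][Si:2](C)(C)C`. As drawn, from left to right, this step is a 1,3-shift of a silyl group from nitrogen to oxygen.

In the reactant, N4 carries three neighbours: the carbon of its methyl group, the silicon Si2 and the formyl carbon C3. The nitrogen bears no hydrogen. C3 bears one hydrogen and is double-bonded to O5, and O5 has C3 as its one neighbour. Si2 carries three methyl groups and N4. The reacting atoms form an open chain, with Si2 bonded to N4, N4 to C3 and C3 to O5, so the silicon and the oxygen stand at the two ends of that chain, with N4 and C3 between them.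

One bond forms, one breaks, and two change order. Si2-N4 breaks and Si2-O5 forms, so the silyl group leaves the nitrogen and ends up on the oxygen. N4-C3 rises to a double bond and C3-O5 drops to a single bond. Nothing is gained or lost in the step, so the reactant and the product are isomers. The methyl group on N4, the hydrogen on C3 and the three methyl groups on Si2 keep their bonds throughout the drawn change.

What is new in the product is the silicon-oxygen bond and the carbon-nitrogen double bond: O5 now bears two neighbours, C3 and Si2, and N4 now bears two, its methyl carbon and C3.

On geometries from B3LYP-D3(BJ)/def2-SVP throughout: electronic energies in the gas phase, with barriers from the reactant at its lowest located minimum. +0.7 kcal/mol: by so much this step's barrier moves from B3LYP/def2-SVP, 20.7 kcal/mol, to B3LYP-D3(BJ)/def2-SVP, 21.4 kcal/mol. Eight of ten of the 105 steps of its class computed alike show a move between +0.5 kcal/mol and +1.4 kcal/mol, with a median of +1.0 kcal/mol: this step lies inside that span. A next step of this class computed alike: its barrier at B3LYP/def2-SVP plus the class's median, give or take 0.5 kcal/mol, is what to expect at B3LYP-D3(BJ)/def2-SVP: it held in eight of ten or more of these steps. For this step too the sum came within the allowance: 21.7 kcal/mol, 0.3 kcal/mol from its barrier at B3LYP-D3(BJ)/def2-SVP; without the median added the miss is 0.7 kcal/mol; this step is itself among the 105 steps counted.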